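How high is the barrier for this ring to leave its chair? Start with the molecule: `C[N:9]([C:3]([N:5]1[CH2:7][CH2:6][CH:2]([c:4]2nc(no2)-c2ccc(cc2)F)[CH2:1][CH2:8]1)=O)Cc1occc1`. No bond forms or breaks: this is a piperidine ring moving out of its chair. I trace the moving ring bond by bond: N5-C7, C7-C6, C6-C2, C2-C1, C1-C8 and C8-N5, all of them single bonds. The neural network potential OrbMol v2 supplied both geometries and energies.

Now for what sits on that ring. C7, C6, C1 and C8 carry only hydrogens, and the substituents are at the opposite ends of the ring, on C2 and on N5. C2 is a ring carbon with one hydrogen, and it is bonded to C4, a carbon of an aromatic oxadiazole ring. That oxadiazole bears a fluorophenyl group at its other carbon. N5 is the ring nitrogen, and it is bonded to C3, a carbonyl carbon. C3 is also bonded to N9, which makes a urea unit. N9 carries a methyl group and a methylene link to a furan ring. These outer groups ride along while the ring folds, and the urea unit is attached directly to a ring atom.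

The drawing leaves several things open. Which chair does the path start from? Is that chair the lower of the two? Where does the ring go from there? How deep is the ring's fold along the way? What does N5 do, and how does the urea unit sit on it at the top of the path?

The chair is the one in which C4 on C2 is axial. Whether this chair is the lower of the two was not computed. From the chair the ring goes over to a twist-boat. The ring's puckering amplitude is 0.57 Å in the chair, 0.58 Å at the saddle point and 0.79 Å in the twist-boat. The angle sum at N5 is about 345° in the chair, 345° at the transition state and about 350° in the twist-boat. The tilt about C3-N5, counted from flat, measures about 45° at the transition state.

On to the energies. The zero is the first minimum, with gas-phase electronic energy. The path crosses a saddle point 10.4 kcal/mol above the start. The path was traced from a single initial conformer. The second minimum sits 4.3 kcal/mol above the first. Together these leave a barrier of 6.1 kcal/mol for the way back. The step ends short of the other chair, which was not calculated. A last note for my own study file concerns where these energies come from. The potential approximates ωB97M-V in def2-TZVPD.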